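All four paths start from the same two molecules, the ethylfuran `CCc1ccco1` and nitroethene `C=C[N+](=O)[O-]`. All four also end in the same kind of skeleton: a six-membered carbon ring with an oxygen bridge, the ethyl group on a bridgehead carbon and the nitro group on a ring carbon next to the bridge.

Labelling the atoms helps: `CC[c:5]1o[cH:7][cH:6][cH:9]1` and `O=[N+]([O-])[CH:4]=[CH2:8]`. In the furan, C5 carries the ethyl group and is bonded to the ring oxygen, and C7 is the other carbon bonded to that oxygen. C9 sits next to C5, and C6 sits next to C7. In nitroethene, C4 carries the nitro group and C8 is the methylene end.

Whichever way the two molecules meet, the furan part does the same job. C9-C6 rises to a double bond, C5-C9 drops to a single bond and C6-C7 drops to a single bond. On the other partner, C4-C8 drops to a single bond. Two new bonds form, and at the transition state the reacting atoms form a ring of six atoms.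

The fork lies in which ends meet. In the ortho pairing, C5-C4 forms and C7-C8 forms, and the nitro-bearing carbon ends up bonded to the ethyl-bearing carbon. In the meta pairing, C5-C8 forms and C7-C4 forms, and the nitro-bearing carbon ends up bonded to the carbon across the oxygen from the ethyl group. An endo path and an exo path of one pairing make the very same bonds and go by different names. That gives four candidates: `CC[C@@]12C=C[C@@H](C[C@@H]1[N+](=O)[O-])O2` on the exo ortho path, `CC[C@]12C=C[C@H](O1)[C@@H]([N+](=O)[O-])C2` on the endo meta path, `CC[C@]12C=C[C@H](C[C@@H]1[N+](=O)[O-])O2` on the endo ortho path and `CC[C@@]12C=C[C@@H](O1)[C@@H]([N+](=O)[O-])C2` on the exo meta path.

A chemist choosing between these has two plain questions. How far has each new bond got at each transition state? And what barrier does each of the four paths have?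

Start with the bonds. By bond order is meant the Wiberg bond order in the IAO basis, at B3LYP-D3(BJ)/def2-SVP. Take the exo ortho path: C5-C4 stands at 20% of its change in bond order at the transition state of the exo ortho path, and C7-C8 stands at 62% of its change in bond order. The endo meta path pairs the ends the other way: C5-C8 stands at 56% of its change in bond order at the transition state of the endo meta path, and C7-C4 stands at 31% of its change in bond order. Back on the ortho pairing, the endo ortho path makes the same two bonds as the exo ortho path: C5-C4 stands at 26% of its change in bond order at the transition state of the endo ortho path, and C7-C8 stands at 57% of its change in bond order. The exo meta path remains: C5-C8 stands at 54% of its change in bond order at the transition state of the exo meta path, and C7-C4 stands at 34% of its change in bond order.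

Now the energies. Barriers are counted from the separated molecules; unless something else is named they are given in electronic energy, in the gas phase, at ωB97M-V/def2-TZVP//B3LYP-D3(BJ)/def2-SVP. The four transition states stand in rising order of the barrier in electronic energy above the separated molecules at ωB97M-V/def2-TZVP//B3LYP-D3(BJ)/def2-SVP in the gas phase: the endo ortho path, 12.6 kcal/mol; the endo meta path, 14.1 kcal/mol, and the exo ortho path, 14.6 kcal/mol, about the same; the exo meta path, 15.8 kcal/mol.

Put the two endo paths next to each other, which differ in their pairing of ends: the barrier in electronic energy above the separated molecules at ωB97M-V/def2-TZVP//B3LYP-D3(BJ)/def2-SVP in the gas phase of the endo meta path lies 1.5 kcal/mol above that of the endo ortho path. The endo ortho path is favoured over the endo meta path, of the paths computed. Within the ortho pairing, where endo and exo make the same bonds, the barrier in electronic energy above the separated molecules at ωB97M-V/def2-TZVP//B3LYP-D3(BJ)/def2-SVP in the gas phase of the endo ortho path lies 2.0 kcal/mol below that of the exo ortho path. Across the series the calculation has a range of 3.2 kcal/mol between the lowest and the highest value of the barrier in electronic energy above the separated molecules at ωB97M-V/def2-TZVP//B3LYP-D3(BJ)/def2-SVP in the gas phase in the series.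

How do the four products compare in energy? They come in rising order of the reaction energy in electronic energy between the separate, relaxed molecules of the two sides at ωB97M-V/def2-TZVP//B3LYP-D3(BJ)/def2-SVP in the gas phase: the endo ortho path, -18.1 kcal/mol, and the endo meta path, -17.9 kcal/mol, and the exo ortho path, -17.6 kcal/mol, and the exo meta path, -17.5 kcal/mol, about the same.

Next, the transition states themselves. Where does each one stand along its path? The transition state is central in all four paths. How evenly are the two new bonds made on each path? In rising order of the synchronicity at the transition state: the exo ortho path, 0.49; the endo ortho path, 0.63; the endo meta path, 0.71; the exo meta path, 0.77.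

Each pairing has one new bond to C8, the methylene end, and one to C4, the carbon with the nitro group. Which of the two has come further? On the ortho pairing, C7-C8 is further along than C5-C4 at the transition state of the exo ortho path, and at the transition state of the endo ortho path, C5-C4 is less advanced than C7-C8. On the meta pairing, C5-C8 is further along than C7-C4 at the transition state of the endo meta path, and C5-C8 is further along than C7-C4 at the transition state of the exo meta path.

And the pair of bonds taken as one? For the two endo paths, the two forming bonds have made 42% of their change in bond order on average at the transition state of the endo ortho path, and the two forming bonds have made 43% of their change in bond order on average at the transition state of the endo meta path. For the two exo paths, the two forming bonds have made 41% of their change in bond order on average at the transition state of the exo ortho path, and the two forming bonds have made 44% of their change in bond order on average at the transition state of the exo meta path.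

The endo pair deserves a second reading. The endo ortho path shows a barrier of 7.9 kcal/mol in electronic energy above the separated molecules at B3LYP-D3(BJ)/def2-SVP in the gas phase on the endo ortho path. Beside it, the endo meta path shows a barrier of 10.1 kcal/mol in electronic energy above the separated molecules at B3LYP-D3(BJ)/def2-SVP in the gas phase on the endo meta path.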